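The isopropoxy member: `CC(C)Oc1cccc[c:1]1[O:6][C:2](C)=[S:8]>>CC(C)Oc1cccc[c:1]1[S:8][C:2](C)=[O:6]`

The phenoxy member: `C[C:2](=[S:8])[O:6][c:1]1ccccc1Oc1ccccc1>>C[C:2]([S:8][c:1]1ccccc1Oc1ccccc1)=[O:6]`

Read from left to right, both reactions drawn here are of one class: each is a 1,3 shift of an aryl group from oxygen to sulfur in O-aryl thiono compounds.

The single change between the two structures is the ether group on the benzene ring: an isopropoxy group in the isopropoxy member, a phenoxy group in the phenoxy member. In each reactant, that ring bears two oxygen substituents on neighbouring ring carbons. One is the changed group. The other is O6, which links ring carbon C1 to the thiocarbonyl carbon C2; C2 also carries a methyl group and is doubly bonded to S8. In both reactions, C1-S8 forms and C1-O6 breaks. Around C2, the C2-S8 bond drops to a single bond and the O6-C2 bond rises to a double bond. The ether oxygen of the changed group is attached to the ring carbon next to C1, which places the group next to a reacting atom, and none of its own bonds is among those that change. In the isopropoxy member that oxygen carries a carbon bearing two methyl groups; in the phenoxy member it carries a second benzene ring. The products are thioesters: S8 links C1 to C2, and C2 is a carbonyl carbon doubly bonded to O6 and bearing the methyl group, with the ether group in its original position on the ring.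

The barriers are given in electronic energy, all of them at B3LYP-D3(BJ)/def2-SVP; the energies in both media rest on the geometries optimised in the gas phase; two barriers that lie 1.0 kcal/mol or less apart count as too close to call; for either member a barrier is the height above the reactant at its lowest located minimum. In the gas phase the barrier is 43.6 kcal/mol for the isopropoxy member and 41.9 kcal/mol for the phenoxy member: the phenoxy member has the lower barrier, by 1.7 kcal/mol. In a conductor-like polarizable continuum model of acetonitrile, the isopropoxy member has a barrier of 43.3 kcal/mol and the phenoxy member one of 42.2 kcal/mol, a gap of 1.1 kcal/mol with the phenoxy member as the lower. Going from the gas phase to the conductor-like model of acetonitrile, the barrier of the isopropoxy member moves by -0.3 kcal/mol, that of the phenoxy member by +0.3 kcal/mol; the phenoxy member's barrier less the isopropoxy member's makes a gap of -1.7 kcal/mol before the change and of -1.1 kcal/mol after, a move of 0.6 kcal/mol. For the 160 pairs counted in this class, which 145 reactions make up, the median size of a barrier's move is 0.3 kcal/mol, that of a gap's move 0.2 kcal/mol; 0.6 kcal/mol or less is the move of eight gaps in ten; of the 41 pairs with a called gap in the gas phase the order is the same in the conductor-like model of acetonitrile for 31, the other way round for none and too close to call for 10; this pair is one of those counted. When a further pair of the class is taken up, the gap in the gas phase carries over to the conductor-like model of acetonitrile as it is, within 0.6 kcal/mol in eight cases of ten; the barriers themselves move somewhat further: 0.3 kcal/mol in the median against 0.2 kcal/mol, less than twice as far; what is counted is what the change of medium does to a pair's gap, not the error of the continuum model. This pair's own move of the gap, 0.6 kcal/mol, lies within the 0.6 kcal/mol that covers eight cases of ten; the pair's order holds: the phenoxy member has the lower barrier in the gas phase and in the conductor-like model of acetonitrile.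

How often such an estimate holds was counted on some computed cases of the class; for further cases it may hold less often.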